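`N[NH:4][CH3:8].N/[CH:7]=[CH:9]\N`

Four atoms, C8, N4, C9 and C7, make up the ring in which the bonds change in `N[NH:4][CH3:8].N/[CH:7]=[CH:9]\N>>N[C@H:7]([C@H:9](N)[NH:4]N)[CH3:8]`. What does the drawing itself allow one to say? In `N[NH:4][CH3:8]` the methyl carbon C8 is bonded to N4, and N4 carries an amino group as well. In `N/[CH:7]=[CH:9]\N` C7 and C9 share a double bond, and each of them bears an amino group. In `N[C@H:7]([C@H:9](N)[NH:4]N)[CH3:8]` C8 stands on C7, N4 stands on C9, and a single bond joins C7 and C9. So C8-N4 breaks, C8-C7 forms, N4-C9 forms, and C9-C7 drops to a single bond. The amino groups on C7 and C9 stay where they are, and the amino group on N4 stays there too. The sequence of these changes, their cost and the place of the highest point on the path stay open, and a sceptic takes none of them from a drawing.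

Two conventions first. By bond order is meant the Wiberg bond order in the IAO basis, by charge the IAO charge. The level is B3LYP-D3(BJ)/def2-SVP in the gas phase and the energies are given in electronic energy, unless something else is named; a barrier is counted from the complex of the two partners.

How far apart are N4 and C9 on the way up, and how far C8 and C7? At 25% of the stretch of the path in which the bonds change the electronic energy at B3LYP-D3(BJ)/def2-SVP in the gas phase is 60.1 kcal/mol above the complex of the two partners, with C8-C7 at 2.67 Å (bond order 0.03), N4-C9 at 1.76 Å (0.50), C8-N4 at 1.51 Å (0.96).

Do C8-C7, N4-C9 and C8-N4 change together, or one after the other? Along the path N4-C9 changes before C8-C7, and along the path C8-N4 lags behind N4-C9. Where does each bond pass the middle of its change? N4-C9 reaches half of its change at 25% of the stretch of the path in which the bonds change, C8-N4 reaches half of its change at 58% of that stretch, and C8-C7 reaches half of its change at 65% of that stretch.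

Where, then, does the transition state lie? The transition state comes at 59% of that stretch. How high is that saddle point? The climb comes out as a barrier of 86.6 kcal/mol in electronic energy above the complex of the two partners at B3LYP-D3(BJ)/def2-SVP in the gas phase. Beside it stands a barrier of 89.7 kcal/mol in electronic energy above the complex of the two partners at ωB97M-V/def2-TZVP//B3LYP-D3(BJ)/def2-SVP in the gas phase. How much of the change in bond order has been made at that point? The three forming and breaking bonds have made 59% of their change in bond order at the transition state, on average: by that measure (under 40% early, over 60% late) it is central; where it lies on the way, in per cent of the stretch, is another measure. And N4-C9, set against C8-C7 and against C8-N4 at that saddle point? N4-C9 is further along than C8-C7 at the transition state, and N4-C9 is further along than C8-N4 at the transition state. The path runs in one stage.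

Now return to C8 and C7, and to C8-N4: how do they stand past the saddle point? At 97% of the stretch of the path in which the bonds change the electronic energy at B3LYP-D3(BJ)/def2-SVP in the gas phase is 49.7 kcal/mol above the complex of the two partners, with C8-C7 at 2.01 Å (bond order 0.91), N4-C9 at 1.46 Å (0.96), C8-N4 at 2.29 Å (0.05). Yet the point at 97% of that stretch is not the path's end: its energy stands 65.9 kcal/mol above the minimum at the product end of the path. The calculation closes the account with a -16.2 kcal/mol reaction energy in electronic energy between the minima at the two ends of the path at B3LYP-D3(BJ)/def2-SVP in the gas phase.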